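`CO[C:8]([O:5][CH2:4][C:3](c1cccc(Cl)c1)=[CH2:1])=[S:9]`

On C3, the middle carbon of a three-carbon chain, sits a meta-chlorophenyl ring, and on C8 sit a methoxy group, O5 and S9, in the reaction `CO[C:8]([O:5][CH2:4][C:3](c1cccc(Cl)c1)=[CH2:1])=[S:9]>>CO[C:8](=[O:5])[S:9][CH2:1][C:3](c1cccc(Cl)c1)=[CH2:4]`.

The step drawn here, read from left to right, is a [3,3] rearrangement of an O-allylic thiono compound to the S-allylic thiolo compound, drawn as one step.

The chlorine stands meta to the bond that joins the aromatic ring to C3, and the methoxy oxygen links C8 to a methyl carbon. Each of C1 and C4 bears two hydrogens, while C3 and C8 bear none. In the reactant, O5 links C8 to the methylene carbon C4, C4 is bonded to C3, and C3 carries the methylene end C1 through a double bond. S9 stands on C8 as a thiocarbonyl sulfur. In the product, S9 links C8 to C1, O5 is the carbonyl oxygen on C8, and C4 is the methylene end of the double bond at C3. Between these two structures, S9-C1 forms and O5-C4 breaks. C8-O5 rises to a double bond, and S9-C8 drops to a single bond. Within the chain, C4-C3 rises to a double bond, and C3-C1 drops to a single bond. The reacting atoms are S9, C1, C3, C4, O5 and C8, and at the saddle point these six form a ring, a chair.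

One level serves throughout, B3LYP-D3(BJ)/def2-SVP, and the energies are electronic; every barrier is taken from the reactant at its lowest located minimum; no structure was relaxed in a solvent model: each such model acts on the gas-phase geometries as they are. This step's barrier stands at 25.4 kcal/mol in the gas phase and at 24.3 kcal/mol in a conductor-like polarizable continuum model of toluene; that makes a shift of -1.1 kcal/mol. In the class as counted, 367 steps, a median shift of -0.9 kcal/mol is found, and a span of -1.3 kcal/mol to -0.3 kcal/mol for eight of ten; this step, itself counted, lies within that span. If a further step of this class is in question, the class's rule gives that step's barrier in the conductor-like model of toluene as the one in the gas phase less 0.9 kcal/mol, plus or minus 0.6 kcal/mol (so far does the span reach from its median); the margin is as wide as the shift scatters in the class and says nothing of a model's accuracy; with 0.6 kcal/mol of margin on 0.9 kcal/mol, eight cases of ten share the sign of the shift, while its size runs from -1.3 kcal/mol to -0.3 kcal/mol. Worked through for this step, 25.4 kcal/mol less 0.9 kcal/mol equals 24.5 kcal/mol, beside 24.3 kcal/mol computed in the conductor-like model of toluene, and that leaves 0.2 kcal/mol, inside the margin; the barrier in the gas phase, left as it is, lies 1.1 kcal/mol from the value computed in the conductor-like model of toluene.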